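`COC(=O)[C:2]1=[C:4](c2ccoc2)[N:9](C)[C:6](=[O:1])[C:5]1=[O:7]>>COC(=O)[C:2](/[C:4](c1ccoc1)=[N:9]/C)=[C:5]=[O:7].[C-:6]#[O+:1]`

`COC(=O)[C:2]1=[C:4](C(F)(F)F)[N:9](C)[C:6](=[O:1])[C:5]1=O>>COC(=O)[C:2](/[C:4](C(F)(F)F)=[N:9]/C)=[C:5]=O.[C-:6]#[O+:1]`

Each of the two reactions drawn here, read from left to right, is a loss of carbon monoxide from a pyrrole-2,3-dione to an imidoylketene.

The two reactants differ at one position: C4 carries a 3-furyl group in the 3-furyl member and a trifluoromethyl group in the trifluoromethyl member. The 3-furyl group is a furan ring bonded through a carbon atom that is not adjacent to its oxygen; the trifluoromethyl group is one carbon atom bearing three fluorine atoms. Each reactant is built on a five-membered ring of one nitrogen atom and four carbon atoms. Round that ring run N9, C6, C5, C2 and C4, and C4 closes back onto N9. N9 carries a methyl group, C6 carries the carbonyl oxygen O1, C5 carries another carbonyl oxygen, C2 carries a methyl ester group, and C2 and C4 share the double bond of the ring.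

In both reactions two bonds break, N9-C6 and C6-C5, and none forms. N9-C4 rises to a double bond, C5-C2 rises to a double bond, C6-O1 rises to a triple bond, and C2-C4 drops to a single bond. The varied group sits on C4, an atom on neither broken bond but directly bonded to N9, one end of N9-C6. The products are carbon monoxide, made up of C6 and O1, and an open-chain imidoylketene. In the imidoylketene, C4 still holds the varied group and is double-bonded to the methylated N9, while C2 holds the ester group and is double-bonded to C5, which keeps its oxygen.

Both members' barriers are counted from the reactant at its lowest located minimum; at 1.0 kcal/mol or less a gap counts as too close to call; one set of geometries, from B3LYP-D3(BJ)/def2-SVP, serves both levels; every barrier below is an electronic energy in the gas phase.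

At B3LYP-D3(BJ)/def2-SVP the barrier is 48.5 kcal/mol for the 3-furyl member and 43.3 kcal/mol for the trifluoromethyl member; between the two lies a gap of 5.2 kcal/mol, the trifluoromethyl member being the lower.

For the 3-furyl member the barrier at ωB97M-V/def2-TZVP is 44.6 kcal/mol, for the trifluoromethyl member it is 41.1 kcal/mol: the two lie 3.5 kcal/mol apart, and the trifluoromethyl member has the lower barrier.

The change from B3LYP-D3(BJ)/def2-SVP to ωB97M-V/def2-TZVP moves the 3-furyl member's barrier by -3.9 kcal/mol and the trifluoromethyl member's by -2.2 kcal/mol; the trifluoromethyl member's barrier less the 3-furyl member's makes a gap of -5.2 kcal/mol before the change and of -3.5 kcal/mol after, a move of 1.7 kcal/mol.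

With 202 pairs of 139 reactions of this class counted, barriers move by 2.7 kcal/mol in the median, gaps by 0.5 kcal/mol, each taken without its sign; in eight of ten pairs the gap moves by 1.0 kcal/mol at most; 139 of the pairs have a gap that is called at B3LYP-D3(BJ)/def2-SVP: at ωB97M-V/def2-TZVP the order is kept in 118 of these, turned round in none and too close to call in 21; this pair is among those counted.

For a further pair of this class, the gap at ωB97M-V/def2-TZVP is usually found within 1.0 kcal/mol of the gap at B3LYP-D3(BJ)/def2-SVP; a single barrier is another matter: its median move, 2.7 kcal/mol, is at least twice the gap's, 0.5 kcal/mol; the 1.0 kcal/mol comes from the spread of the gaps' moves and holds nothing of the error of either level.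

Here the gap moves by 1.7 kcal/mol and so lies beyond the 1.0 kcal/mol that eight of ten keep; and the order stands: the lower barrier is the trifluoromethyl member's at B3LYP-D3(BJ)/def2-SVP and at ωB97M-V/def2-TZVP.

How often such an estimate holds was counted on some computed cases of the class; for further cases it may hold less often.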